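`N#C[C:5]1=[C:2](c2ccccc2)[O:3][C:7](=[O:1])[C:10]1=[O:9]>>N#C[C:5]([C:2](c1ccccc1)=[O:3])=[C:10]=[O:9].[C-:7]#[O+:1]`

`CCC[C:2]1=[C:5](C#N)[C:10](=[O:9])[C:7](=[O:1])[O:3]1>>CCC[C:2]([C:5](C#N)=[C:10]=[O:9])=[O:3].[C-:7]#[O+:1]`

One class holds both reactions shown: taken from left to right as drawn, either one is a loss of carbon monoxide from a furan-2,3-dione to an alpha-oxoketene.

The single change between the two structures: the phenyl member has a phenyl group on C2 where the propyl member has a propyl group. The bond changes are the same in both. On the left-hand side stands one molecule, a five-membered ring made of C2, O3, C7, C10 and C5, with a cyano group on C5, a double bond between C5 and C2, and carbonyl oxygens O1 on C7 and O9 on C10. On the right-hand side stand two molecules: the alpha-oxoketene and carbon monoxide, which consists of C7 and O1. Gone on the right: O3-C7 and C7-C10, the two bonds that held C7 in the ring. The ring is gone with them, and the alpha-oxoketene is an open chain. No new bond joins atoms that were unbonded on the left. What the right-hand side has in their place lies between atoms already joined: O3-C2 rises to a double bond, C10-C5 rises to a double bond, C5-C2 drops to a single bond, and C7-O1 is drawn as a triple bond where the left has a double one. The changed group stays on C2 on both sides. So it sits on an atom whose bonds change: in the ring it is on the carbon bonded to O3 and C5, and in the alpha-oxoketene on the ketone carbon C2, next to C5 and two bonds from C10.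

Reaction energies are ranked with their signs, the more negative being the lower, and not ranked at 1.0 kcal/mol or less apart; the same structures, optimised at B3LYP-D3(BJ)/def2-SVP, are used for both kinds of energy, and the harmonic frequencies come from that level; what is compared throughout is the reaction energy at B3LYP-D3(BJ)/def2-SVP in the gas phase; a reaction energy is, for both members, the difference between the separate, relaxed molecules of the two sides, left-hand side subtracted from right-hand side; the conditions behind a free energy are an ideal gas at 1 atm for each molecule, and 298.15 K; two product molecules have more free motion than the one reactant had, and only the free energy counts that gain of entropy.

In electronic energy the reaction energy of the phenyl member is 27.2 kcal/mol and that of the propyl member 23.2 kcal/mol; the propyl member's reaction energy is the lower of the two, by 4.0 kcal/mol.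

For the reaction energy in free energy the calculation returns 11.3 kcal/mol for the phenyl member and 7.8 kcal/mol for the propyl member: the propyl member is lower in reaction energy by 3.5 kcal/mol.

The propyl member's reaction energy less the phenyl member's equals the energy of an exchange on paper, in which the propyl member's reaction runs forwards and the phenyl member's backwards.

The phenyl member's reaction energy shifts by -15.9 kcal/mol between electronic energy and free energy; the propyl member's shifts by -15.4 kcal/mol; the difference reads -4.0 kcal/mol in electronic energy and -3.5 kcal/mol in free energy and so changes by 0.5 kcal/mol.

In this class, where 387 pairs of 281 reactions are counted, a pair's difference changes by a median of 0.3 kcal/mol, against 15.7 kcal/mol for a reaction energy alone, both as sizes; in eight pairs out of ten the change is 0.6 kcal/mol or less; a lower member can be named in electronic energy in 227 pairs: in free energy the same member is lower in 219, the other in none, and the call is too close in 8; this pair was itself counted for the class.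

For a pair of the class that was not counted, the difference in electronic energy is kept as the estimate in free energy, with 0.6 kcal/mol either way covering eight cases out of ten; in 219 of the 227 ranked pairs the lower member stays the same; one reaction energy alone shifts by 15.7 kcal/mol in the median, at least double the 0.3 kcal/mol of a difference; the counts compare one setting with the other and give no verdict on the harmonic treatment.

This pair: a change of 0.5 kcal/mol in the difference, within the 0.6 kcal/mol that covers eight pairs in ten; the propyl member stays the lower member, in electronic energy and in free energy.

How often such an estimate holds was counted on some computed cases of the class; for further cases it may hold less often.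

The electronic reaction energies are better taken from ωB97M-V/def2-TZVP, which on the same geometries gives +17.5 kcal/mol for the phenyl member and +15.4 kcal/mol for the propyl member.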